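Bonds to account for in `O=C(C(F)(F)F)[C:10]1=[C:2](Cl)[C:8](=[O:7])[C:5](=[O:6])[O:4]1>>[O+:6]#[C-:5].O=C(C(F)(F)F)[C:10](=[O:4])[C:2](Cl)=[C:8]=[O:7]`: O4-C5 breaks and C5-C8 breaks, and those two cuts take C5 out of the ring. The step drawn here, read from left to right, is a loss of carbon monoxide from a furan-2,3-dione to an alpha-oxoketene. The reactant `[O:6]=[C:5]1[O:4][C:10](C(=O)C(F)(F)F)=[C:2](Cl)[C:8]1=[O:7]` is a five-membered ring with one oxygen among its ring atoms. Going round it by labels: O4 links C5 and C10, C5 carries the carbonyl oxygen O6, C8 is bonded to C5 and C2 and carries the carbonyl oxygen O7, and C2 is double-bonded to C10. C2 bears the chlorine. C10 bears the trifluoroacetyl group, whose carbonyl carbon is tied directly to the ring. On the right, `[C-:5]#[O+:6]` is carbon monoxide, made of C5 and O6. The other product, `[O:7]=[C:8]=[C:2](Cl)[C:10](=[O:4])C(=O)C(F)(F)F`, is an open chain: the trifluoroacetyl group, then C10 with O4 as its carbonyl oxygen, then C2 with its chlorine, then the ketene end of C8 and O7. No new connection appears between atoms that were apart. The new features are in the bond types: O4-C10 rises to a double bond, C8-C2 rises to a double bond, C5-O6 rises to the triple bond of carbon monoxide, and C2-C10 drops to a single bond. Both levels are run on one set of geometries, from B3LYP-D3(BJ)/def2-SVP; a reaction energy is the difference between the separate, relaxed molecules of the two sides; the comparison is of electronic energies in the gas phase. The reaction energy of this step is 19.3 kcal/mol at B3LYP-D3(BJ)/def2-SVP, 12.1 kcal/mol at ωB97M-V/def2-TZVP; the shift is -7.2 kcal/mol. Among the 350 steps counted for this class, the median shift is -8.0 kcal/mol and eight of ten fall between -8.7 kcal/mol and -6.3 kcal/mol; among those counted, this step lies inside that span. As to a further step of the class, the estimate of the reaction energy at ωB97M-V/def2-TZVP is the value at B3LYP-D3(BJ)/def2-SVP less 8.0 kcal/mol, give or take 1.7 kcal/mol, that span's farthest reach from its median; such a margin covers the move from one level to the other and says nothing of the error left at the second. For this step the rule yields 19.3 kcal/mol less 8.0 kcal/mol, that is 11.3 kcal/mol; at ωB97M-V/def2-TZVP the calculation gives 12.1 kcal/mol, a gap of 0.8 kcal/mol, inside the margin.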